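What happens, bond by bond, when this carboxylic acid meets this carbodiimide?

Let us begin with the groups at the reacting atoms in the drawing: `CN=[C:5]=[N:1]C(C)C.C[C:4](=[O:7])[OH:9]>>C/N=[C:5](/[NH:1]C(C)C)[O:7][C:4](C)=[O:9]`. As drawn, from left to right, this step is an addition of a carboxylic acid to a carbodiimide over a ring of six, giving the O-acylisourea. Take the carbodiimide, `CN=[C:5]=[N:1]C(C)C`, and look at C5: its two neighbours are nitrogens, each joined to it by a double bond, and it bears no hydrogen. N1 carries an isopropyl group, and the other nitrogen carries a methyl group. Now the acid, `C[C:4](=[O:7])[OH:9]`, which is acetic acid. Its carbon C4 bears a methyl group, the doubly bonded O7 and the hydroxyl oxygen O9, and O9 holds the hydrogen H9. With those atoms named, follow H9: it passes from O9 to N1, and in the product N1 carries the former H9 beside its isopropyl group. The O9-H9 bond breaks and the N1-H9 bond forms. The C5-O7 bond forms as well, joining the carbonyl oxygen of the acid to the carbodiimide carbon. N1-C5 drops to a single bond. At C4, the O7-C4 bond drops to a single bond and C4-O9 rises to a double bond.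

All barriers rest on electronic energies from B3LYP-D3(BJ)/def2-SVP; barriers are heights above the separated molecules; no structure was relaxed in a solvent model: each such model acts on the gas-phase geometries as they are. From a conductor-like polarizable continuum model of acetonitrile to the SMD (solvation model based on density) continuum model of acetonitrile this step's barrier goes from 3.6 kcal/mol to 4.9 kcal/mol, and the shift is +1.3 kcal/mol. Among the steps counted for the class, 69 in all, the barrier shifts by a median of +0.8 kcal/mol, in eight of ten steps by +0.5 kcal/mol to +1.2 kcal/mol; this step is not one of the counted; it lies above that span. Where a further step of this class comes in, the class's rule gives that step's barrier in the SMD model of acetonitrile as the one in the conductor-like model of acetonitrile plus 0.8 kcal/mol; the margin on that is 0.4 kcal/mol (so far does the span reach from its median); the margin tells how well the one model's barrier can stand in for the other's, nothing on either model's accuracy. For the step at hand, 3.6 kcal/mol plus 0.8 kcal/mol gives 4.4 kcal/mol; computed in the SMD model of acetonitrile, the barrier is 4.9 kcal/mol; the gap, 0.5 kcal/mol, lies outside the margin; had nothing been added, 1.3 kcal/mol would lie between the two. On the same geometries the more reliable ωB97M-V/def2-TZVP puts this step's gas-phase barrier 6.4 kcal/mol higher than B3LYP-D3(BJ)/def2-SVP does.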